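For the step `CC[C:7]#[N+:6][CH2-:3].N#CC[N:9]=[CH2:8]>>CC[C:7]1=[N:6][CH2:3][N:9](CC#N)[CH2:8]1`, which bonds change, what does the transition state look like, and how high is the barrier?

Two bonds have to form, C7-C8 and C3-N9, while N6-C7 drops from a triple to a double bond and C8-N9 drops to a single bond. Nothing falls away: every atom of both reactants ends up in the product. As drawn, from left to right, this step is a 1,3-dipolar cycloaddition of a nitrile ylide to an imine. Partner A is `[CH2-:3][N+:6]#[C:7]CC`, which bears C3, N6 and C7, and partner B is `[CH2:8]=[N:9]CC#N`, which bears C8 and N9.

Reading the structures, C7 bears an ethyl group and C3 is a methylene end. In the other molecule, C8 is a methylene end and N9 carries the cyanomethyl group. The product is a five-membered ring with two nitrogen atoms. Three questions remain open. How far has each bond come at the transition state? Which partner gives electrons? What does it cost to bend each partner into shape?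

The saddle point has C7-C8 at 2.22 Å and C3-N9 at 2.61 Å at the transition state. The finished ring has C7-C8 measuring 1.52 Å at the product end of the path and C3-N9 measuring 1.47 Å. Bond orders are Wiberg bond orders in the IAO basis and charges are IAO charges, at B3LYP-D3(BJ)/def2-SVP. The bond order of C3-N9 at the transition state, 0.18, is smaller than that of C7-C8, 0.32. C7-C8 has made 31% of its change in bond order at the transition state, and C3-N9 has made 18% of its change in bond order. Of the bonds already present, the same structure has C8-N9 with a bond order of 1.66 and C3-N6 with a bond order of 1.53. The two forming bonds have made 25% of their change in bond order on average, and the step has a synchronicity of 0.72 at the transition state. The transition state is early.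

For the electrons, the place to look is the charge on each reacting atom along the way. Partner A has a charge of -0.06 e on C7 at the reactant end of the path and a charge of 0.07 e on C7 at the transition state. Its other end has a charge of -0.31 e on C3 at the reactant end of the path and a charge of -0.21 e on C3 at the transition state. Partner B has a charge of -0.09 e on C8 at the reactant end of the path and a charge of -0.13 e on C8 at the transition state. Its nitrogen end has a charge of -0.25 e on N9 at the reactant end of the path and a charge of -0.35 e on N9 at the transition state.

How high is the climb to this structure? The level is ωB97M-V/def2-TZVP//B3LYP-D3(BJ)/def2-SVP in the gas phase and the energies are given in electronic energy, unless something else is named; a barrier is counted from the complex of the two partners. The calculation gives a 5.8 kcal/mol barrier in electronic energy above the complex of the two partners at ωB97M-V/def2-TZVP//B3LYP-D3(BJ)/def2-SVP in the gas phase.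

What does the bending cost? In the calculation, the electronic distortion energy of partner B at B3LYP-D3(BJ)/def2-SVP in the gas phase, 6.7 kcal/mol, is smaller than that of partner A, 8.2 kcal/mol. Against that cost stands an electronic interaction energy of -17.6 kcal/mol between the two distorted partners at the transition state at B3LYP-D3(BJ)/def2-SVP in the gas phase.

Where does the step end? The computed path closes the ring with a -66.0 kcal/mol reaction energy in electronic energy between the minima at the two ends of the path at ωB97M-V/def2-TZVP//B3LYP-D3(BJ)/def2-SVP in the gas phase.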